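Take nothing here on trust except the drawing. The reaction as drawn is `C[C:4]1=[CH:5][CH:9]=[C:8]([N+](=O)[O-])[CH2:2][S:3](=O)(=O)[CH2:6]1>>C[C:4](/[CH:5]=[CH:9]\[C:8]([N+](=O)[O-])=[CH2:2])=[CH2:6].O=[S:3]=O`. The reactant holds a ring of seven atoms. S3 sits in that ring with two oxygen atoms on it, and its two ring neighbours are the methylene carbons C2 and C6. C2 is bonded to C8, and C8 carries the nitro group. C6 is bonded to C4, and C4 carries the methyl group. C5 and C9 each carry one hydrogen and complete the ring between C4 and C8. The two carbons on sulfur are therefore unlike in their surroundings: the neighbour of C2 bears the nitro group, and the neighbour of C6 bears the methyl group. On the right of the arrow, S3 stands apart with its two oxygen atoms as sulfur dioxide, and the six carbons left from the ring form an open chain with C2 and C6 as its methylene ends. So C2-S3 and C6-S3 must break. As drawn, C2-C8, C9-C5 and C4-C6 rise to double bonds, and C8-C9 and C5-C4 drop to single bonds.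

As drawn, from left to right, this step is a cheletropic loss of sulfur dioxide from a 2,7-dihydrothiepine 1,1-dioxide to a hexa-1,3,5-triene whose middle double bond is cis along the chain.

Energies and timing lie beyond the drawing, and from here on the calculation has to speak. Unless something else is named, an energy here is an electronic energy at B3LYP-D3(BJ)/def2-SVP in the gas phase, and a barrier is counted from the minimum at the reactant end of the path. By bond order is meant the Wiberg bond order in the IAO basis.

Keep both bonds to sulfur in view at every point. Take C2-S3 and C6-S3: what does each measure at a point on the path? 26% of the way along the stretch of the path in which the bonds change the electronic energy at B3LYP-D3(BJ)/def2-SVP in the gas phase lies 14.5 kcal/mol above the minimum at the reactant end of the path; C2-S3 measures 2.24 Å (bond order 0.46), C6-S3 measures 1.91 Å (0.66).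

The saddle point comes next, and a sceptic wants its place and its height separately. Where does the transition state lie? The transition state lies at 50% of the stretch of the path in which the bonds change. How high is it? The calculation gives a barrier of 20.5 kcal/mol at B3LYP-D3(BJ)/def2-SVP in the gas phase, in electronic energy, above the minimum at the reactant end of the path. Beside it stands a barrier of 36.7 kcal/mol at ωB97M-V/def2-TZVP//B3LYP-D3(BJ)/def2-SVP in the gas phase, in electronic energy, above the minimum at the reactant end of the path.

Place on the path is one measure, and the bonds themselves offer another. Judged by C2-S3 and C6-S3, is this transition state early or late? Early or late is judged here by the bond orders: on average the two breaking bonds have come 61% of their way at the transition state (early under 40%, late over 60%), which makes it late; the place on the way, in per cent of the stretch, is a second measure. Which of the two bonds to S3 has moved further at that saddle point? At the transition state, C2-S3 is further along than C6-S3. One structure proves little, so look at the whole path: do the two bonds break together, or one after the other? Along the path C6-S3 lags behind C2-S3. By what point has each bond reached the middle of its change? C2-S3 has made half of its change by 35% of the stretch of the path in which the bonds change, and C6-S3 has made half of its change by 51% of that stretch.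

One more check on S3 remains. What is left of C2-S3 and C6-S3 further along? 75% of the way along the stretch of the path in which the bonds change the electronic energy at B3LYP-D3(BJ)/def2-SVP in the gas phase lies 17.0 kcal/mol above the minimum at the reactant end of the path; C2-S3 measures 2.74 Å (bond order 0.07), C6-S3 measures 2.50 Å (0.17). At 75% of that stretch the path is not yet at its end: the energy there lies 5.9 kcal/mol above the minimum at the product end of the path. For the whole step there is a reaction energy of 11.1 kcal/mol at B3LYP-D3(BJ)/def2-SVP in the gas phase, in electronic energy, between the minima at the two ends of the path. A basis as small as def2-SVP describes oxidised sulfur poorly. On the same geometries the more reliable ωB97M-V/def2-TZVP gives this step a reaction energy of +20.5 kcal/mol.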